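What could the forecaster see? It had the two structures, `C[C:8](=O)[CH:9]1[N:4]=[C:1]1C` and `CC(=O)N1C=C1C`, the list of bonds that change, and the question put to it. It had no energy, no length and no bond order from any calculation.

What do the drawn structures say? The reactant is a ring of three atoms, C9, N4 and C1. An acetyl group hangs on C9 through its carbonyl carbon C8, and a methyl group stands on C1. In the product the acetyl group stands on N4. So C9-C8 breaks and C8-N4 forms. Within the ring, C1-N4 drops to a single bond and C9-C1 rises to a double bond. The three atoms C8, C9 and N4 make up the small ring of the transition state.

How did the forecaster picture the shift? The forecaster pictured the carbonyl carbon sliding over the edge of the ring and bridging both ring atoms at the saddle point. It reasoned that the product ring, with a nitrogen lone pair next to a ring double bond, would be destabilized and would lie above the reactant. The forecaster thought that the acetyl group could take up electron density from nitrogen and might ease the migration somewhat. It still expected a demanding step.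

Where on the path did it place the saddle point? The forecaster reasoned that a product so raised in energy should give a transition state that looks like the product. It expected the new bond to nitrogen to be close to made and the old bond to carbon to be stretched already.

What geometry comes out? The calculation gives 1.52 Å for C8-N4 and 1.94 Å for C9-C8 at the transition state. For reference, it gives C9-C8 at 1.50 Å at the reactant end of the path and C8-N4 at 1.42 Å at the product end of the path.

How far have the bonds changed at that point? A word on the measure: bond orders are Wiberg bond orders in the IAO basis and charges are IAO charges, at B3LYP-D3(BJ)/def2-SVP. By the calculation, C8-N4 has made 76% of its change in bond order at the transition state, and C9-C8 has made 61% of its change in bond order. The ring bonds appear as C9-C1 with a bond order of 1.29 and C1-N4 with a bond order of 1.56.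

How high is the climb? On the convention: barriers are counted from the minimum at the reactant end of the path; unless something else is named they are given in electronic energy, in the gas phase, at ωB97M-V/def2-TZVP//B3LYP-D3(BJ)/def2-SVP. The calculation gives a barrier of 57.9 kcal/mol in electronic energy above the minimum at the reactant end of the path at ωB97M-V/def2-TZVP//B3LYP-D3(BJ)/def2-SVP in the gas phase. Across the step it gives a reaction energy of 31.9 kcal/mol in electronic energy between the minima at the two ends of the path at ωB97M-V/def2-TZVP//B3LYP-D3(BJ)/def2-SVP in the gas phase.

What became of each item? On the position of the saddle point: the blind forecast that the transition state would be late holds: the saddle point is late. On the bond to carbon: the blind forecast of 1.95 Å for C9-C8 at the transition state came out 0.01 Å too long, which counts as a hit. On the bond to nitrogen: the forecast of 1.85 Å for C8-N4 came out 0.33 Å too long. On the energy: the blind forecast of 50.0 kcal/mol for the barrier in electronic energy above the minimum at the reactant end of the path at ωB97M-V/def2-TZVP//B3LYP-D3(BJ)/def2-SVP in the gas phase came out 7.9 kcal/mol too low.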